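Two bonds have to be made in `Fc1cc(F)cc([C:4]#[N+:7][CH2-:9])c1.C1CC[C:1](=[O:2])C1>>Fc1cc(F)cc([C:4]2=[N:7][CH2:9][O:2][C:1]23CCCC3)c1`: C4-C1 forms and C9-O2 forms. In the same step C1-O2 drops to a single bond and C4-N7 drops to a double bond. The product carries a new five-membered ring that shares one carbon with the cyclopentane ring, and the difluorophenyl group stays attached to this new ring. The step drawn here, read from left to right, is a 1,3-dipolar cycloaddition of a nitrile ylide to a carbonyl group. How high is the barrier of this step, and what exactly does that number count? One saddle point can be quoted as several numbers, each tied to a kind of energy and to a starting point of the count.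

Unless something else is named, an energy here is an electronic energy at ωB97M-V/def2-TZVP on geometries from B3LYP-D3(BJ)/def2-SVP in the gas phase and a barrier is counted from the separated molecules. Read this way, the step has a 6.4 kcal/mol barrier above the separated molecules, in electronic energy at ωB97M-V/def2-TZVP//B3LYP-D3(BJ)/def2-SVP in the gas phase. The kind of energy is the next thing to vary. With zero-point energy included, the calculation finds a 7.9 kcal/mol barrier above the separated molecules, in electronic energy with zero-point energy at ωB97M-V/def2-TZVP//B3LYP-D3(BJ)/def2-SVP in the gas phase. As an enthalpy, the step shows a 7.5 kcal/mol barrier above the separated molecules, in enthalpy at ωB97M-V/def2-TZVP//B3LYP-D3(BJ)/def2-SVP in the gas phase. Free energy is the next kind, and here the step has a 20.3 kcal/mol barrier above the separated molecules, in free energy (harmonic, 1 atm) at ωB97M-V/def2-TZVP//B3LYP-D3(BJ)/def2-SVP in the gas phase. Treating the low modes after Grimme yields a 21.5 kcal/mol barrier above the separated molecules, in free energy (low modes after Grimme, 1 atm) at ωB97M-V/def2-TZVP//B3LYP-D3(BJ)/def2-SVP in the gas phase. A standard state is the reference concentration or pressure at which every species in a free energy is taken to stand. With the molar standard state, the harmonic treatment yields an 18.4 kcal/mol barrier above the separated molecules, in free energy (harmonic, 1 M) at ωB97M-V/def2-TZVP//B3LYP-D3(BJ)/def2-SVP in the gas phase. The low-mode treatment on that standard state yields a 19.6 kcal/mol barrier above the separated molecules, in free energy (low modes after Grimme, 1 M) at ωB97M-V/def2-TZVP//B3LYP-D3(BJ)/def2-SVP in the gas phase.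

From where is the barrier counted? A second count gives the step a 14.7 kcal/mol barrier above the complex of the two partners, in electronic energy at ωB97M-V/def2-TZVP//B3LYP-D3(BJ)/def2-SVP in the gas phase. From that same zero the step has a 15.9 kcal/mol barrier above the complex of the two partners, in free energy (harmonic, 1 atm) at ωB97M-V/def2-TZVP//B3LYP-D3(BJ)/def2-SVP in the gas phase. How far apart do the two zeros lie? Counted from the complex of the two partners the barrier in electronic energy at B3LYP-D3(BJ)/def2-SVP in the gas phase is 10.8 kcal/mol higher than counted from the separated molecules. Keep basis-set superposition in mind: with a double-zeta basis, partners that sit close use each other's basis functions, so the complex and the saddle point both come out a few kcal/mol too low relative to the separated molecules.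

Where does the step lead? The step has a -39.1 kcal/mol reaction energy between the minima at the two ends of the path, in electronic energy at B3LYP-D3(BJ)/def2-SVP in the gas phase. The step has a -47.2 kcal/mol reaction energy between the minima at the two ends of the path, in electronic energy at ωB97M-V/def2-TZVP//B3LYP-D3(BJ)/def2-SVP in the gas phase.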